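Fluoro member: `CC(C)(F)[C:2]#[CH:1].C[BH:3]C>>CC(C)(F)[C:2](=[CH2:1])[B:3](C)C`. Ethyl member: `CCC(C)(C)[C:2]#[CH:1].C[BH:3]C>>CCC(C)(C)[C:2](=[CH2:1])[B:3](C)C`.

The pair shown is made of two reactions of a single class: each time, from left to right as drawn, a hydroboration of an alkyne by a free monomeric borane, boron and hydrogen adding to one side over four centres.

Same in both members: the reacting atoms. The left-hand side holds two molecules. One is a terminal alkyne, with C1 as the end carbon carrying its hydrogen and C2 as the inner carbon, triple-bonded to C1. The other is the borane, whose B3 carries two methyl groups and H3. The right-hand side holds one molecule, an alkene: C1 is a methylene end, and C2 holds B3 with its two methyl groups. New on the right-hand side are C2-B3 and C1-H3. Gone is B3-H3. C2-C1 is drawn triple on the left-hand side and double on the right-hand side.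

On both sides C2 is also bonded to a saturated carbon, which carries two methyl groups and the one group that differs. In the fluoro member that group is a fluorine atom; in the ethyl member it is an ethyl group. It sits on none of the atoms whose bonds change. Its carbon is next to C2 on each side, which places the group's attached atom two bonds from C2 and three from C1, and, on the right-hand side, three from B3.

One definition serves both members: right-hand side less left-hand side, taken between the separate, relaxed molecules of the two sides; the level B3LYP-D3(BJ)/def2-SVP and electronic energy are common to the four reaction energies; two reaction energies within 1.0 kcal/mol of each other are too close to call; otherwise the more negative one is named as the lower; reactants and products keep their gas-phase structures, and the solvent model is applied to these in a single-point calculation.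

For the reaction energy in the gas phase the calculation returns -54.9 kcal/mol for the fluoro member and -47.7 kcal/mol for the ethyl member; the two differ by 7.2 kcal/mol, with the fluoro member the lower.

The reaction energies in a conductor-like polarizable continuum model of acetonitrile are -52.9 kcal/mol (the fluoro member) and -45.6 kcal/mol (the ethyl member); the difference comes to 7.3 kcal/mol, and the lower value belongs to the fluoro member.

On paper, the ethyl member's reaction forwards and the fluoro member's backwards add up to an exchange, whose energy is the ethyl member's reaction energy less the fluoro member's.

From the gas phase to the conductor-like model of acetonitrile, +2.0 kcal/mol is the shift of the fluoro member's reaction energy and +2.1 kcal/mol that of the ethyl member's; the difference was +7.2 kcal/mol and becomes +7.3 kcal/mol: a change of 0.1 kcal/mol.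

From 68 reactions of this class 90 pairs were formed and counted: the median sizes are 2.0 kcal/mol for the shift of a reaction energy and 0.3 kcal/mol for the change of a difference; in eight pairs out of ten the change stays at 0.6 kcal/mol or less; 57 pairs can be ranked in the gas phase, and in the conductor-like model of acetonitrile the ranking is unchanged in 54, reversed in none and lost, as too close, in 3; this pair was itself counted for the class.

If a pair is a new one of this class, estimate the difference in the conductor-like model of acetonitrile by the one in the gas phase; eight times out of ten the two lie within 0.6 kcal/mol; of the 57 ranked pairs the ranking survives in 54; for a single reaction energy the median shift is 2.0 kcal/mol: at least twice a difference's 0.3 kcal/mol; whether the continuum model is right in itself, these counts do not say.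

In this pair the difference changes by 0.1 kcal/mol, within the rule's 0.6 kcal/mol; the fluoro member stays the lower member, in the gas phase and in the conductor-like model of acetonitrile.

How often such an estimate holds was counted on some computed cases of the class; for further cases it may hold less often.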